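The reactant side shows a chain in which a cyano group sits on an amine nitrogen, followed by a methylene group and an aldehyde. The whole step is `N#[C:4][NH:8]C[CH:5]=[O:6]>>N#[C:4][O:6][CH:5]1C[NH:8]1`. On the product side a three-membered ring of two carbons and one nitrogen carries a cyanate group through oxygen. N8-C5 forms, C4-O6 forms, N8-C4 breaks, and C5-O6 drops to a single bond.

The IAO charges on the labelled atoms, at B3LYP-D3(BJ)/def2-SVP, in e, each at the reactant end of the path, at the transition state and at the product end: C5 0.27, 0.22, 0.16; O6 -0.36, -0.45, -0.28; C4 0.19, 0.22, 0.30; N8 -0.34, -0.20, -0.40. N8 is the amine nitrogen, which bears one hydrogen on both sides of the drawing, is attached to the cyano carbon in the chain and is a ring member in the product. In the calculation, of the three places it is at the transition state that N8 is most positive: by 0.14 e against the reactant end of the path, by 0.20 e against the product end.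

Again reactant end, transition state, product end of the path: the Wiberg orders (IAO basis, at B3LYP-D3(BJ)/def2-SVP) of the bonds that change: N8-C5 0.01, 0.81, 1.04; C4-O6 0.00, 0.61, 1.16; N8-C4 1.21, 0.76, 0.01; C5-O6 1.93, 1.09, 0.87. N8-C5 joins the amine nitrogen to the former aldehyde carbon and closes the small ring, while N8-C4 is the link of that nitrogen to the cyano carbon. According to the computed orders, of the bonds that form or break, N8-C5, which forms, has come furthest at the transition state, 78% of its change in bond order, and N8-C4, which breaks, least, 38%. Over the bonds that form or break (N8-C5, C4-O6 and N8-C4), and not over those that only change their order, the synchronicity at the transition state comes to 0.80; at 1 all of them would have gone through the same share of their change in bond order. The reacting atoms C4, N8, C5 and O6 form a ring of four atoms at the transition state, and N8 is an end of two of the changing bonds in it. Reactant end of the path, transition state, product end: in that order, the sum of the Wiberg orders of the changing bonds that end at one atom: N8 (N8-C5 and N8-C4): 1.22, 1.57, 1.05, the transition state's the highest of the three. Of every 100 labelled nitrogen and oxygen atoms, in the steps computed for this set as this one was, that have two or more changing bonds and are more positive at the transition state than at either end of the path, the sum of these bonds' orders is highest at the transition state, by 0.10 or more against both ends, in 97, neither highest nor lowest by that much in 2, and lowest in 1; N8 is one of the 97 with the highest sum at the transition state. For the passage of the cyano group from the nitrogen to the aldehyde oxygen, the calculation gives a 76.7 kcal/mol barrier in electronic energy above the minimum at the reactant end of the path at ωB97M-V/def2-TZVP//B3LYP-D3(BJ)/def2-SVP in the gas phase.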